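What happens to the atoms in this step, and how far apart do two calculations on the same geometries put its barrier?

Start with the groups at the reacting atoms in the drawing: `C[C:1](C)([O:9]N)[CH2:2][C:6]#N>>C[C:1](C)=[CH2:2].N#[C:6][O:9]N`. The steps of one class all share one pattern of changing bonds between the same elements; in this step a carbon-oxygen bond forms, a carbon-carbon bond breaks, a carbon-oxygen bond breaks and a carbon-carbon single bond becomes a double bond; the members are steps that start from one molecule, taken from two public data sets and computed anew. The class takes in which changing bonds share an atom and leaves out all else in a structure; in size the members go up to 10 non-hydrogen atoms.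

Take the one molecule on the left, `C[C:1](C)([CH2:2][C:6]#N)[O:9]N`, which is open-chain and carries no formal charge. C1 is a saturated carbon with four neighbours: two methyl groups, the oxygen O9 and the methylene carbon C2. O9 links C1 to an amino group, whose nitrogen bears two hydrogens. C2 bears two hydrogens and joins C1 to C6, the carbon of a cyano group, and a triple bond ties C6 to its nitrogen. O9 and C6 lie three bonds apart along the chain through C1 and C2, and those two atoms are the ends that meet: O9-C6 forms. C2-C6 breaks, and C1-O9 breaks. C1-C2 rises to a double bond. At the saddle point the reacting atoms C1, C2, C6 and O9 form a ring of four atoms. What is new on the right is a pair of molecules: isobutene, `[CH2:2]=[C:1](C)C`, in which C2 is now a methylene end, and `N#[C:6][O:9]N`, in which O9 bears the cyano group.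

Gas phase, electronic energies, barriers from the minimum at the reactant end of the path; the geometries come from B3LYP-D3(BJ)/def2-SVP. The barrier of this step: 66.0 kcal/mol at B3LYP/def2-SVP; 66.7 kcal/mol at B3LYP-D3(BJ)/def2-SVP; the move, +0.7 kcal/mol. That move has a median of -0.1 kcal/mol in its class (343 steps computed alike) and runs from -0.8 kcal/mol to +0.4 kcal/mol in eight of ten: this step lies over the upper end of that span. A small median move, -0.1 kcal/mol: the allowance is what to mind; the barrier at B3LYP-D3(BJ)/def2-SVP of a next step computed alike is estimated by its barrier at B3LYP/def2-SVP with the class's median added, give or take 0.7 kcal/mol: eight of ten or more of the counted steps lay inside. With nothing added this step's barriers at B3LYP/def2-SVP and at B3LYP-D3(BJ)/def2-SVP lie 0.7 kcal/mol apart; with the median added the sum reads 65.9 kcal/mol and misses by 0.8 kcal/mol: outside the allowance; for this one step adding the median widens the miss. This step is one of the 343 steps counted. B3LYP-D3(BJ)/def2-SVP puts this step's barrier too low: on the same geometries ωB97M-V/def2-TZVP gives 77.6 kcal/mol.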